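Look at the groups around the reacting atoms in `C=[C:9]([CH:7]=[O:6])[CH2:5]C.N[OH:2]>>C=[C:9]([O:2]N)[CH:7]([OH:6])[CH2:5]C`. On the left stands an unsaturated aldehyde. Its central carbon C9 carries a terminal methylene through a double bond, the aldehyde carbon C7, and C5, the methylene of an ethyl group. C7 bears one hydrogen and a double bond to O6. Beside this molecule stands hydroxylamine, where O2 carries H2 and an amino nitrogen. A carbon-carbon bond forms, a carbon-oxygen bond forms, a hydrogen-oxygen bond forms, a carbon-carbon bond breaks, a hydrogen-oxygen bond breaks and a carbon-oxygen double bond becomes a single bond: this pattern the step shares with the other members of its class, steps that start from two molecules, all from a public data set, all recomputed at one level. The class takes in which changing bonds share an atom and leaves out all else in a structure; in size the members go up to 10 non-hydrogen atoms. Which bonds change in the carbon skeleton, then? C5-C9 breaks and C7-C5 forms, with C5 as the atom that changes partners, from C9 to C7. What happens at the oxygen of hydroxylamine? O2-H2 breaks and C9-O2 forms. And which atom takes up H2? That is the aldehyde oxygen: O6-H2 forms, and C7-O6 drops to a single bond. At the saddle point the reacting atoms C7, C5, C9, O2, H2 and O6 form a ring of six atoms. What is new in the product? C7 is now an alcohol carbon, bearing the hydroxyl oxygen O6 and the ethyl group, and C9 bears O2 with its amino nitrogen. The two barriers told here count from the separated molecules; in this class two molecules meet at the saddle point; all at B3LYP-D3(BJ)/def2-SVP, geometries and harmonic frequencies too, as ideal gases at 298.15 K and 1 atm each. From electronic to Gibbs free energy a barrier adds three changes: zero-point energy, thermal enthalpy, and entropy times minus the temperature. In free energy the barrier of this step reads 86.3 kcal/mol, in electronic energy 76.6 kcal/mol: they differ by the correction, +9.7 kcal/mol. By itself the entropy term is +11.2 kcal/mol: two molecules that moved freely are one unit at the saddle point, and that motion is now vibration. 33 of this class's steps give a median correction of +10.9 kcal/mol; their middle four fifths span +9.7 kcal/mol to +11.7 kcal/mol; the step told here lies at the lower end of that range. For a further step of the class: its electronic barrier plus 10.9 kcal/mol, margin 1.2 kcal/mol: enough in at least four of five counted steps. This step's own sum, 87.5 kcal/mol, misses the computed 86.3 kcal/mol by 1.2 kcal/mol: inside the margin.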